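Start with the groups on the reacting atoms in `C[n:8]1[n:1][c:4](-c2cccc(Cl)c2)[o:9][c:2]1=O>>C[N-:8][N+:1]#[C:4]c1cccc(Cl)c1.O=[C:2]=[O:9]`: a methyl group sits on N8, a meta-chlorophenyl group sits on C4, and C2 carries a carbonyl oxygen outside the ring. The step drawn here, read from left to right, is a loss of carbon dioxide from a 1,3,4-oxadiazol-2(3H)-one to a nitrile imine. The reactant `C[n:8]1[n:1][c:4](-c2cccc(Cl)c2)[o:9][c:2]1=O` is a five-membered ring, read round as N8, N1, C4, O9, C2. Two ring bonds break: C4-O9 and N8-C2. The ring opens, and a fragment of C2, O9 and the carbonyl oxygen comes away as `O=[C:2]=[O:9]`. In that fragment, C2-O9 rises to a double bond, and C2 ends with two double bonds to oxygen. O9 ends bonded to C2 alone. The other product, `C[N-:8][N+:1]#[C:4]c1cccc(Cl)c1`, is an open chain of N8, N1 and C4. C4-N1 rises to a triple bond. C4 ends bonded to N1 and the aryl carbon, and N8 ends bonded to N1 and the methyl carbon. As drawn, N8 has a formal negative charge and N1 a formal positive charge. Every barrier is taken from the reactant at its lowest located minimum; every barrier here is an electronic energy at B3LYP-D3(BJ)/def2-SVP; the geometries are those optimised in the gas phase, and a solvent model enters by single-point energies on them. This step has a barrier of 55.4 kcal/mol in the gas phase and one of 51.9 kcal/mol in a conductor-like polarizable continuum model of acetonitrile, a shift of -3.5 kcal/mol with the change of medium. Among the steps counted for the class, 111 in all, the shift of the barrier has -4.0 kcal/mol as its median and -5.4 kcal/mol to -2.7 kcal/mol as the span of eight in ten; this step is one of the counted; it lies within that span. If a further step of this class is in question, take 4.0 kcal/mol off the value in the gas phase, and the result estimates that step's barrier in the conductor-like model of acetonitrile, the margin being 1.4 kcal/mol, the span's greatest distance from the median; that margin is on the change of medium alone. With this step's own numbers the rule reads 55.4 kcal/mol less 4.0 kcal/mol, or 51.4 kcal/mol, while the conductor-like model of acetonitrile gives 51.9 kcal/mol, so that 0.5 kcal/mol lies between the two, inside the margin; with nothing taken off the gap would be 3.5 kcal/mol.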